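`C[SiH2:2][C:9](C1CC1)=[O:3]`

Notes to self on this step. C9 is the carbonyl carbon: it carries a cyclopropyl ring and Si2, and O3 sits on it by a double bond. Si2 carries a methyl group and two hydrogens besides C9. Here is the step as drawn: `C[SiH2:2][C:9](C1CC1)=[O:3]>>C[SiH2:2][O:3][C:9]C1CC1`. Read off the drawing, Si2-O3 forms and Si2-C9 breaks. In the right-hand structure C9 has two neighbours left, O3 and the cyclopropyl ring, and C9-O3 drops to a single bond.

The step drawn here, read from left to right, is a 1,2-shift of silicon from carbon to oxygen in an acylsilane.

The forecaster reasoned that silicon-oxygen bonds should be much stronger than silicon-carbon bonds. From the structures one would expect Si2-O3 to change first, with Si2-C9 stretching slowly and breaking in the later part of the path. The forecaster judged that the carbene on the right should be far less stable than the ketone on the left. That uphill step should put the transition state late, close to the carbene. The forecaster pictured Si2 bridging C9 and O3 at a single saddle, so the path should run in one stage with no intermediate. The forecaster reasoned that the barrier should come from the uphill cost plus a further intrinsic cost for the bridged arrangement, and that the silicon-oxygen contact there should temper it.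

Now for the path itself. The setting, unless another is named: electronic energy, B3LYP-D3(BJ)/def2-SVP, the gas phase, with a barrier measured from the minimum at the reactant end of the path. Charges are IAO charges and bond orders are Wiberg bond orders in the IAO basis.

Take Si2 and its two contacts, O3 and C9: the point at 1% of the stretch of the path in which the bonds change has an electronic energy at B3LYP-D3(BJ)/def2-SVP in the gas phase of 26.6 kcal/mol above the minimum at the reactant end of the path, with 2.18 Å for Si2-O3 (bond order 0.13), 1.92 Å for Si2-C9 (0.83).

Next to watch is the saddle. Where does the transition state lie? 34% of the stretch of the path in which the bonds change lies before the transition state.

How high is the saddle? The calculation gives a barrier that comes to 27.7 kcal/mol in electronic energy above the minimum at the reactant end of the path at ωB97M-V/def2-TZVP//B3LYP-D3(BJ)/def2-SVP in the gas phase. The path itself has a barrier that comes to 34.6 kcal/mol in electronic energy above the minimum at the reactant end of the path at B3LYP-D3(BJ)/def2-SVP in the gas phase. The blind forecast of 32.0 kcal/mol for the barrier in electronic energy above the minimum at the reactant end of the path at B3LYP-D3(BJ)/def2-SVP in the gas phase turned out 2.6 kcal/mol too low.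

Do Si2-O3 and Si2-C9 change together or one after the other? The blind forecast that Si2-O3 would change before Si2-C9 along the path has the numbers leaning its way: they put Si2-O3 ahead, though not by enough on every measure for a firm call. At the transition state, Si2-C9 is less advanced than Si2-O3.

Position next: the blind forecast that the transition state would be late does not hold: the two forming and breaking bonds have made 51% of their change in bond order at the transition state, on average: by that measure (under 40% early, over 60% late) it is central; where it lies on the way, in per cent of the stretch, is another measure.

And the shape of the whole path: the blind forecast that the path would run in one stage holds: the path runs in one stage.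

Now Si2 once more, with C9 and O3: the point at 75% of the stretch of the path in which the bonds change has an electronic energy at B3LYP-D3(BJ)/def2-SVP in the gas phase of 32.1 kcal/mol above the minimum at the reactant end of the path, with 1.75 Å for Si2-O3 (bond order 0.61), 2.32 Å for Si2-C9 (0.21).

From the point at 75% of that stretch the energy has 2.0 kcal/mol yet to fall to the minimum at the product end of the path. Overall there is a reaction energy that comes to 30.1 kcal/mol in electronic energy between the minima at the two ends of the path at B3LYP-D3(BJ)/def2-SVP in the gas phase.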